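`C[N:2]1[C:1](=[O:9])[C:10](=[O:8])[CH:4]=[C:7]1c1cccc(C#N)c1`

Let us start at C1 on the board. It is a carbonyl carbon in a five-membered ring, carrying O9 and bonded to N2 and C10. N2 bears the methyl group. C10 is a second carbonyl carbon, carrying O8, and it is bonded to the ring CH at C4. C4 is double-bonded to C7, and C7 closes the ring to N2 and carries a phenyl ring with a cyano group in the meta position.

We write the step out as `C[N:2]1[C:1](=[O:9])[C:10](=[O:8])[CH:4]=[C:7]1c1cccc(C#N)c1>>C/[N:2]=[C:7](\c1cccc(C#N)c1)[CH:4]=[C:10]=[O:8].[C-:1]#[O+:9]`.

As drawn, from left to right, this step is a loss of carbon monoxide from a pyrrole-2,3-dione to an imidoylketene.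

Reading the drawing, N2-C1 breaks and C1-C10 breaks, so C1 leaves with O9. In the open chain, N2-C7 rises to a double bond, C4-C7 drops to a single bond and C10-C4 rises to a double bond, while in the departing carbon monoxide C1-O9 rises to a triple bond.

What should this cost? The forecaster reasoned that both bonds at C1 must lengthen at once while the pi system reorganizes. It reasoned that this stretching would have to come before the new pi bonds compensate. The forecaster argued that the two adjacent carbonyls repel each other in the ring. It reasoned that this discomfort and the strongly bonded departing diatomic would partly offset the cost of the two broken bonds. One would expect a step that is uphill in electronic energy, though not steeply.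

Now we need a scale: what follows is electronic energy at ωB97M-V/def2-TZVP on geometries from B3LYP-D3(BJ)/def2-SVP in the gas phase wherever nothing else is named, with each barrier counted from the reactant at its lowest located minimum. The calculation places the saddle point at a 42.8 kcal/mol barrier in electronic energy above the reactant at its lowest located minimum at ωB97M-V/def2-TZVP//B3LYP-D3(BJ)/def2-SVP in the gas phase.

The blind forecast of 35.0 kcal/mol for the barrier in electronic energy above the reactant at its lowest located minimum at ωB97M-V/def2-TZVP//B3LYP-D3(BJ)/def2-SVP in the gas phase came out 7.8 kcal/mol too low.

Let us walk through the kinds of energy. Adding the vibrational zero point gives a 39.3 kcal/mol barrier in electronic energy with zero-point energy above the reactant at its lowest located minimum at ωB97M-V/def2-TZVP//B3LYP-D3(BJ)/def2-SVP in the gas phase. Thermal terms bring us to a 40.1 kcal/mol barrier in enthalpy above the reactant at its lowest located minimum at ωB97M-V/def2-TZVP//B3LYP-D3(BJ)/def2-SVP in the gas phase. The harmonic entropy then leaves a 38.0 kcal/mol barrier in free energy (harmonic, 1 atm) above the reactant at its lowest located minimum at ωB97M-V/def2-TZVP//B3LYP-D3(BJ)/def2-SVP in the gas phase. Changing the standard state gives a 38.0 kcal/mol barrier in free energy (harmonic, 1 M) above the reactant at its lowest located minimum at ωB97M-V/def2-TZVP//B3LYP-D3(BJ)/def2-SVP in the gas phase.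

The treatment of low modes after Grimme places each vibration's entropy between that of a harmonic oscillator and that of a free rotor, the softer the vibration the closer to the rotor, while zero-point energy and enthalpy stay harmonic. With that treatment we have a 38.4 kcal/mol barrier in free energy (low modes after Grimme, 1 atm) above the reactant at its lowest located minimum at ωB97M-V/def2-TZVP//B3LYP-D3(BJ)/def2-SVP in the gas phase. Its counterpart on the other standard state is a 38.4 kcal/mol barrier in free energy (low modes after Grimme, 1 M) above the reactant at its lowest located minimum at ωB97M-V/def2-TZVP//B3LYP-D3(BJ)/def2-SVP in the gas phase.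

Where does the count begin? The minimum at the reactant end of the path is a starting point of its own, and from it we count a 42.6 kcal/mol barrier in electronic energy above the minimum at the reactant end of the path at ωB97M-V/def2-TZVP//B3LYP-D3(BJ)/def2-SVP in the gas phase.

And where does the step lead?

The blind forecast of 9.0 kcal/mol for the reaction energy in electronic energy between the separate, relaxed molecules of the two sides at ωB97M-V/def2-TZVP//B3LYP-D3(BJ)/def2-SVP in the gas phase came out 20.8 kcal/mol too low.

We have a reaction energy of 29.8 kcal/mol in electronic energy between the separate, relaxed molecules of the two sides at ωB97M-V/def2-TZVP//B3LYP-D3(BJ)/def2-SVP in the gas phase.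

The path gives a reaction energy of 27.8 kcal/mol in electronic energy between the minima at the two ends of the path at ωB97M-V/def2-TZVP//B3LYP-D3(BJ)/def2-SVP in the gas phase.

We also get a reaction energy of 36.8 kcal/mol in electronic energy between the minima at the two ends of the path at B3LYP-D3(BJ)/def2-SVP in the gas phase.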